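Start with the groups on the reacting atoms in the reaction as drawn, `CC(C)[N:3]=[N+:5]=[N-:9].COC[C:2]#[N:1]>>COC[c:2]1[n:3](C(C)C)[n:5][n:9][n:1]1`. As drawn, from left to right, this step is a 1,3-dipolar cycloaddition of an organic azide to a cyano group. What sits on the azide? N3 carries an isopropyl group, and the chain runs on to N5, with a formal plus charge, and then to N9, with a formal minus charge. And on the cyano side? C2 is triple-bonded to N1, and its other neighbour is a methylene carbon that bears a methoxy group. Which bonds must you draw to reach the product? Two bonds form: N3-C2 and N9-N1. What do you get? You get a tetrazole, a five-membered ring of one carbon and four nitrogen atoms, with no formal charge left on any of them. Its two substituents stand on neighbouring ring atoms, N3 and C2. What becomes of the multiple bonds? N3-N5, N5-N9 and C2-N1 are drawn as multiple bonds in the reactants, and all three are ring bonds in the product.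

A solvent model enters by single points alone, on the geometries optimised in the gas phase; the level is B3LYP-D3(BJ)/def2-SVP throughout, and the kind of energy is electronic; each barrier stands above the separated molecules. The barrier of this step is 17.5 kcal/mol in a conductor-like polarizable continuum model of acetonitrile, 16.1 kcal/mol in the SMD (solvation model based on density) continuum model of acetonitrile, and the shift is -1.4 kcal/mol. Across the 31 steps counted in this class, a median shift of -1.6 kcal/mol is found, and a span of -1.9 kcal/mol to -1.2 kcal/mol for eight of ten; this step does not belong to those counted and lies within that span. As for a further step of this class, the barrier in the conductor-like model of acetonitrile less 1.6 kcal/mol serves as the estimate of the one in the SMD model of acetonitrile; the margin that goes with the estimate is 0.4 kcal/mol, the span's greatest distance from the median; such a margin leaves each model's own error aside. This step's barrier by the rule is 17.5 kcal/mol less 1.6 kcal/mol, which is 15.9 kcal/mol; computed in the SMD model of acetonitrile, the barrier is 16.1 kcal/mol, so that 0.2 kcal/mol lies between the two, inside the margin; with nothing taken off the gap would be 1.4 kcal/mol.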